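The bonds to be made and broken in `Clc1cccc[c:2]1[S@@+:3]([CH2-:1])[CH2:5][CH3:6]>>Clc1cccc[c:2]1[S:3][CH3:1].[CH2:5]=[CH2:6]` are H6-C1, which forms, and H6-C6 and C5-S3, which break. As drawn, from left to right, this step is an alpha',beta elimination of a free sulfonium ylide over five centres, the ylide carbon taking the beta hydrogen, giving an alkene and a sulfide. The reactant `[CH2-:1][S@@+:3]([CH2:5][CH3:6])[c:2]1ccccc1Cl` is a sulfonium ylide drawn with a formal positive charge on S3 and a formal negative charge on C1, a methylene carbon bonded to S3. S3 carries three carbon groups: that methylene, the ethyl group C5-C6, and an aromatic ring attached through C2, whose neighbouring ring carbon bears a chlorine atom. The sulfur is drawn as a stereocentre. H6 is one of the three hydrogens on C6, the methyl end of the ethyl group; C5 is its methylene end, bonded to S3. At the saddle point five of the six named atoms, H6, C1, S3, C5 and C6, form a ring, and C2 lies outside it. In the products, C1 bears three hydrogens as the new methyl group of the neutral sulfide `[CH3:1][S:3][c:2]1ccccc1Cl`, S3 has two carbon neighbours and no formal charge, and C6-C5 rises to a double bond in ethene `C=C`. Geometries from B3LYP-D3(BJ)/def2-SVP; on them electronic energies in the gas phase, barriers from the reactant at its lowest located minimum. This step's barrier is 20.3 kcal/mol at M06-2X/def2-TZVP and 21.6 kcal/mol at ωB97M-V/def2-TZVP: it moves by +1.3 kcal/mol. The median move among 62 steps of its class computed alike is +1.0 kcal/mol; eight of ten of those steps lie between +0.7 kcal/mol and +1.2 kcal/mol: this step lies over the upper end of that span. The class's median added to the barrier at M06-2X/def2-TZVP estimates the barrier at ωB97M-V/def2-TZVP for a next step computed alike, 0.3 kcal/mol being the allowance: in eight of ten cases or more a counted step stayed within the allowance. Before anything is added, this step's two barriers stand 1.3 kcal/mol apart; once the median is added the distance is 0.3 kcal/mol (the sum: 21.3 kcal/mol): within the allowance; the allowance is the longer of the span's two sides from the median, so a step beyond the end nearer the median can still lie within the allowance. None of the 62 steps counted is this step.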